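`CO[CH:7]=[C:5]=O.CC[C:2](C)=[C:9]=O>>CC[C@@:2]1(C)[C:5](=O)[C@H:7](OC)[C:9]1=O`

`CO[CH:7]=[C:5]=O.C[C:2](F)=[C:9]=O>>CO[C@@H:7]1[C:5](=O)[C@@:2](C)(F)[C:9]1=O`

Taken from left to right as drawn, each of the two reactions is a [2+2] cycloaddition of two ketenes to a cyclobutane-1,3-dione.

One group separates these two reactions: where the ethyl member has an ethyl group on C2, the fluoro member has a fluorine atom. On the left-hand side of each stands methoxyketene, with C7 carrying the methoxy group and a hydrogen and joined by a double bond to C5, the ketene carbon that bears oxygen. Beside it stands the second ketene, in which C2 carries a methyl group plus the ethyl group or the fluorine atom and is joined by a double bond to its ketene carbon C9. On the right-hand side of each stands one four-membered ring, running C2, C5, C7, C9, with a carbonyl oxygen on C5 and another on C9. The right-hand side has two new bonds: C7-C9 forms and C5-C2 forms. No link between atoms is gone as drawn, but C7-C5 drops to a single bond and C2-C9 drops to a single bond. The changed group sits directly on C2, an atom whose bonds change, on both sides: on the ketene carbon at the left, and on the ring carbon between C5 and C9 at the right.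

The level B3LYP-D3(BJ)/def2-SVP and electronic energy are common to the four reaction energies; the same structures, those optimised in the gas phase, are used in both media; right-hand side less left-hand side, taken between the separate, relaxed molecules of the two sides: that is either member's reaction energy; which member has the lower, that is the more negative, reaction energy is said only for differences above 1.0 kcal/mol.

The ethyl member has a reaction energy of -36.6 kcal/mol in the gas phase, the fluoro member one of -42.8 kcal/mol, so that the fluoro member lies 6.2 kcal/mol lower.

In a conductor-like polarizable continuum model of toluene, -37.9 kcal/mol is computed as the reaction energy of the ethyl member, -43.9 kcal/mol as that of the fluoro member: the fluoro member is lower in reaction energy by 6.0 kcal/mol.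

Run the fluoro member's reaction forwards and the ethyl member's backwards, on paper: the energy of that exchange is the fluoro member's reaction energy less the ethyl member's.

The ethyl member's reaction energy shifts by -1.3 kcal/mol between the gas phase and the conductor-like model of toluene; the fluoro member's shifts by -1.1 kcal/mol; the difference was -6.2 kcal/mol and becomes -6.0 kcal/mol: a change of 0.2 kcal/mol.

The count for this class covers 31 pairs built from 32 reactions: this change of medium shifts a reaction energy by 1.3 kcal/mol and the difference within a pair by 0.1 kcal/mol, median sizes; in eight pairs out of ten the difference changes by at most 0.2 kcal/mol; ranking is possible in the gas phase for 25 pairs: in the conductor-like model of toluene the ranking comes out the same in 24, opposite in none, too close to call in 1; this pair is one of the pairs counted for the class.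

For one more pair from the class, take the difference in the conductor-like model of toluene to be its value in the gas phase: within 0.2 kcal/mol of that value eight times out of ten; of the 25 ranked pairs the ranking survives in 24; for a single reaction energy the median shift is 1.3 kcal/mol: at least twice a difference's 0.1 kcal/mol; agreement between the two settings is counted; the accuracy of the continuum model is a separate matter.

This pair: a change of 0.2 kcal/mol in the difference, within the 0.2 kcal/mol that covers eight pairs in ten; the fluoro member stays the lower member, in the gas phase and in the conductor-like model of toluene.

How often such an estimate holds was counted on some computed cases of the class; for further cases it may hold less often.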